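How does the barrier of `[O:3]=[CH2:7].C/N=[C:1](\[CH3:4])[CH2:6]C>>CN=[C:1]=[CH2:4].C[CH2:6][CH2:7][OH:3]` differ between two kinds of calculation, and what do I allow for on a next step of the same kind?

Start with the bonds: C7-C6 and O3-H4 have to be made, and C6-C1 and H4-C4 have to be broken. A carbon-carbon bond forms, a hydrogen-oxygen bond forms, a carbon-carbon bond breaks, a carbon-hydrogen bond breaks, a carbon-carbon single bond becomes a double bond and a carbon-oxygen double bond becomes a single bond: this pattern the step shares with the other members of its class, steps that start from two molecules, all from a public data set, all recomputed alike. Membership goes by the changing bonds and by which of them share an atom, not by what else the molecules bear; the largest member has 10 non-hydrogen atoms.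

One molecule is formaldehyde, in which C7 bears two hydrogens and a double bond to O3. The other is an imine of butanone. Its C1 carries a double bond to a nitrogen that bears a methyl group, and it also carries two carbon arms: C4, a methyl carbon with H4 among its three hydrogens, and C6, the methylene carbon of an ethyl group. At the saddle point the reacting atoms O3, C7, C6, C1, C4 and H4 form a ring of six atoms. C7-O3 drops to a single bond and C4-C1 rises to a double bond. The products are propanol, whose C7 now bears C6 and whose O3 now bears the former H4, and a ketenimine, whose C1 stands between double bonds to C4 and to the nitrogen, with C4 a methylene end.

On geometries from B3LYP-D3(BJ)/def2-SVP throughout: electronic energies in the gas phase, with barriers from the separated molecules. The barrier of this step: 86.7 kcal/mol at M06-2X/def2-TZVP; 88.5 kcal/mol at ωB97M-V/def2-TZVP; the move, +1.8 kcal/mol. For that change the class's median is +1.4 kcal/mol over 48 steps computed alike; eight of ten lie between +0.3 kcal/mol and +2.6 kcal/mol; this step lies inside that span. For a next step of this class computed alike, add the class's median to its barrier at M06-2X/def2-TZVP and allow 1.2 kcal/mol either way for the barrier at ωB97M-V/def2-TZVP: in the class itself that held for eight of ten or more of the steps. Left as it stands, this step's 86.7 kcal/mol at M06-2X/def2-TZVP lies 1.8 kcal/mol from its barrier at ωB97M-V/def2-TZVP; with the median added the sum reads 88.1 kcal/mol and misses by 0.4 kcal/mol: within the allowance. This step belongs to the 48 steps counted.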